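I start with the drawing: `COc1cccc([C:8]2=[CH:5][C:3](=O)[C@H:6]2OC)c1>>COc1cccc(/[C:8]([CH:5]=[C:3]=O)=[CH:6]\OC)c1`. The reactant holds a four-membered ring. C3 carries the carbonyl oxygen. C6 sits next to it and carries a methoxy group. C5 carries only a hydrogen. C8 carries the aryl ring, and that ring has a methoxy group of its own.

Now the bonds. C3-C6 breaks. C3-C5 rises to a double bond, so C3 ends up as the middle carbon of a ketene. C5-C8 drops to a single bond. C8-C6 rises to a double bond, so the methoxy group ends up on an open alkene carbon. I commit to that reading.

As drawn, from left to right, this step is an electrocyclic ring opening of a cyclobutenone to a vinylketene.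

What would one expect from these structures alone? The forecaster reasoned that the step would run as one concerted move with no intermediate. The forecaster argued that the methoxy group on C6 would push electron density into the weakening bond. That push should bring the barrier down. It reasoned that the aryl group on C8 would stay conjugated all the way. The forecaster expected the opening of the small ring to be the main driving force. It expected the cumulated ketene to offset much of that gain. The methoxy group and the aryl conjugation should then pull the two ends nearly even, with the open ketene ending above the ring.

Now I need numbers, and I fix the ground for them. Barriers are counted from the reactant at its lowest located minimum; unless something else is named they are given in electronic energy, in the gas phase, at ωB97M-V/def2-TZVP//B3LYP-D3(BJ)/def2-SVP.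

So how high is the saddle point? The calculation finds for the opening a barrier in electronic energy above the reactant at its lowest located minimum at ωB97M-V/def2-TZVP//B3LYP-D3(BJ)/def2-SVP in the gas phase that comes to 26.2 kcal/mol. The blind forecast of 25.0 kcal/mol for the barrier in electronic energy above the reactant at its lowest located minimum at ωB97M-V/def2-TZVP//B3LYP-D3(BJ)/def2-SVP in the gas phase came out 1.2 kcal/mol too low, which counts as a hit.

Where does the count start? The minimum at the reactant end of the path is a starting point of its own. That zero comes with a barrier in electronic energy above the minimum at the reactant end of the path at ωB97M-V/def2-TZVP//B3LYP-D3(BJ)/def2-SVP in the gas phase that comes to 25.9 kcal/mol.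

What does the level do? I go through the whole row. Keeping the structures of the saddle point and of the minima on both sides as B3LYP-D3(BJ)/def2-SVP gave them, the barrier in electronic energy above the reactant at its lowest located minimum in the gas phase is 22.7 kcal/mol at B3LYP-D3(BJ)/def2-SVP, 23.3 kcal/mol at B3LYP/6-31G(d), 23.2 kcal/mol at B3LYP-D3(BJ)/6-31G(d), 26.9 kcal/mol at M06-2X/6-31G(d) and 26.2 kcal/mol at ωB97M-V/def2-TZVP.

Now I take each shift on its own. In electronic energy in the gas phase, the change from B3LYP-D3(BJ)/def2-SVP to B3LYP/6-31G(d)//B3LYP-D3(BJ)/def2-SVP moves the barrier, counted from the reactant at its lowest located minimum, by 0.5 kcal/mol, which counts as about the same. Next, in electronic energy in the gas phase, the change from B3LYP-D3(BJ)/def2-SVP to B3LYP-D3(BJ)/6-31G(d)//B3LYP-D3(BJ)/def2-SVP moves the barrier, counted from the reactant at its lowest located minimum, by 0.5 kcal/mol, which counts as about the same. Then, in electronic energy in the gas phase, the change from B3LYP-D3(BJ)/def2-SVP to M06-2X/6-31G(d)//B3LYP-D3(BJ)/def2-SVP raises the barrier, counted from the reactant at its lowest located minimum, by 4.2 kcal/mol.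

Where does the step lead? The path closes with a 2.1 kcal/mol reaction energy in electronic energy between the minima at the two ends of the path at ωB97M-V/def2-TZVP//B3LYP-D3(BJ)/def2-SVP in the gas phase. I also have a 0.1 kcal/mol reaction energy in electronic energy between the minima at the two ends of the path at B3LYP-D3(BJ)/def2-SVP in the gas phase. The two sides show a 2.2 kcal/mol reaction energy in electronic energy between the separate, relaxed molecules of the two sides at ωB97M-V/def2-TZVP//B3LYP-D3(BJ)/def2-SVP in the gas phase. The blind forecast of 1.0 kcal/mol for the reaction energy in electronic energy between the separate, relaxed molecules of the two sides at ωB97M-V/def2-TZVP//B3LYP-D3(BJ)/def2-SVP in the gas phase came out 1.2 kcal/mol too low, which counts as a hit.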